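Let us start from the structure on the board, `C=C(C)[N:8](N)[O:1][CH:5]=C`. N8 carries three things: an amino group, an isopropenyl group through its central carbon, and O1. O1 in turn is tied to C5, the inner carbon of a vinyl group. In the product, `C=C(C)[N+:8](N)([O-:1])[CH:5]=C`, the vinyl group sits on nitrogen. N8 now has four partners and a formal positive charge, and O1 keeps only its link to N8 and bears the formal negative charge. Two bonds tell the whole change: N8-C5 forms, and C5-O1 breaks. The link between N8 and O1 is drawn single on both sides. At the saddle point the reacting atoms O1, N8 and C5 form a ring of three atoms, with the vinyl carbon passing from one neighbour to the next.

What do we want to know? How high is the barrier for this shift of a vinyl group, and how does the number move when the same stationary points are looked at with another functional or another basis set? Before any energy goes on the board we fix our convention: barriers are counted from the minimum at the reactant end of the path; unless something else is named they are given in electronic energy, in the gas phase, at B3LYP-D3(BJ)/def2-SVP.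

We take the plain functional in the small basis, then the two functionals in the triple-zeta basis, then the geometry's own level. The calculation gives the following: with the saddle point and the minima on both sides kept as optimised at B3LYP-D3(BJ)/def2-SVP, the barrier in electronic energy above the minimum at the reactant end of the path in the gas phase comes to 53.3 kcal/mol at B3LYP/def2-SVP, 51.2 kcal/mol at M06-2X/def2-TZVP, 50.6 kcal/mol at ωB97M-V/def2-TZVP and 52.8 kcal/mol at B3LYP-D3(BJ)/def2-SVP.

Now the other end of the path. The geometry's own level gives a reaction energy of 23.7 kcal/mol in electronic energy between the minima at the two ends of the path at B3LYP-D3(BJ)/def2-SVP in the gas phase. Dropping the dispersion term we get a reaction energy of 25.3 kcal/mol in electronic energy between the minima at the two ends of the path at B3LYP/def2-SVP//B3LYP-D3(BJ)/def2-SVP in the gas phase. With the next functional the calculation gives a reaction energy of 20.9 kcal/mol in electronic energy between the minima at the two ends of the path at M06-2X/def2-TZVP//B3LYP-D3(BJ)/def2-SVP in the gas phase. The remaining one gives a reaction energy of 20.4 kcal/mol in electronic energy between the minima at the two ends of the path at ωB97M-V/def2-TZVP//B3LYP-D3(BJ)/def2-SVP in the gas phase.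

Then the shifts of the barrier against the geometry's own level, in the same order. According to the calculation, at B3LYP-D3(BJ)/def2-SVP, in electronic energy, the D3(BJ) dispersion term moves the barrier, counted from the minimum at the reactant end of the path, by 0.5 kcal/mol, which counts as about the same. Next, going from B3LYP-D3(BJ)/def2-SVP to M06-2X/def2-TZVP//B3LYP-D3(BJ)/def2-SVP, in electronic energy in the gas phase, lowers the barrier, counted from the minimum at the reactant end of the path, by 1.5 kcal/mol. And finally, going from B3LYP-D3(BJ)/def2-SVP to ωB97M-V/def2-TZVP//B3LYP-D3(BJ)/def2-SVP, in electronic energy in the gas phase, lowers the barrier, counted from the minimum at the reactant end of the path, by 2.2 kcal/mol.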